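How far along its path does the saddle point of the step `C[C:4]1(C)[O:7][CH:6]=[C:8]1F>>C[C:4](C)=[C:8](F)[CH:6]=[O:7]` lie, and does the step go with its class?

At the reactant end of the path, before any bond has started to change, stands `C[C:4]1(C)[O:7][CH:6]=[C:8]1F`. Its ring has four atoms, C4, O7, C6 and C8, joined in that order, with C8 bonded back to C4. The step drawn here, read from left to right, is a four-electron ring opening of a 2H-oxete.

The ring as drawn holds one double bond, C6-C8, and three single bonds, O7-C4, O7-C6 and C8-C4. Each ring atom can be read off in turn. C4 is a saturated carbon: beside its two ring bonds, to O7 and to C8, it carries two methyl groups. O7 carries nothing beyond its two ring bonds, to C4 and to C6. C6 is a carbon of the double bond and bears one hydrogen. C8 is the other carbon of the double bond and bears the fluorine, and it stands next to the dimethyl-substituted C4.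

At the other end of the path lies `C[C:4](C)=[C:8](F)[CH:6]=[O:7]`, an open chain that runs O7, C6, C8, C4. Both ends hold the same heavy atoms: five carbons, one oxygen and one fluorine. One molecule goes in and one comes out.

Comparing the two drawings gives the changes. O7-C4 breaks, and this is the one bond drawn as breaking; the ring is open once it has gone. O7-C6 rises to a double bond, which makes C6 the carbon of an aldehyde group with O7 as its oxygen. C8-C4 rises to a double bond. C6-C8 drops to a single bond, and it now links the aldehyde carbon to the carbon-carbon double bond.

The groups stay where they were drawn. The two methyl groups remain on C4, at one end of the new double bond, and the fluorine remains on C8, at its other end, next to the aldehyde group. The hydrogen on C6 is now the aldehyde hydrogen.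

The bond to watch along the path is O7-C4.

At B3LYP-D3(BJ)/def2-SVP in the gas phase: electronic energies, counted from the minimum at the reactant end of the path; a bond's progress is the share made of its change in Wiberg bond order between the path's two ends. 25.7 kcal/mol up to the saddle point, -32.5 kcal/mol from end to end of the path. At the saddle point O7-C4 measures 2.06 Å (bond order 0.46). 52%: so far the breaking bond has come at the saddle point; over 237 steps of the class, computed alike, the median is 49%, and the middle eight tenths run from 45% to 58%: this step lies inside that span. Halved at the median of their reaction energies, -27.4 kcal/mol, these steps show a median of 48% at the saddle points of the more downhill half and of 51% in the other half: 3 points apart, the more downhill half the less far along, but step by step the tie is weak (a correlation of +0.34 between reaction energy and progress; under +0.50): in this class the two halves do not part clearly; this step is of the more downhill half. Its class beside two others computed alike, in the order of their median reaction energies; each gives that median and the median of how far the bonds have come at the saddle points: a 1,3-dipolar cycloaddition of a nitrile ylide to an imine, 35 steps: -56.2 kcal/mol, 26%; this step's class, 237 steps: -27.4 kcal/mol, 49%; a retro-hetero-Diels-Alder loss of sulfur dioxide from a sultine to a diene, 276 steps: +7.3 kcal/mol, 55%. Eight of ten or more of the steps of this step's class keep within 9 points of its median; allow for as much on a next step of the class.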